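How high is the barrier of this step, and what does the phrase "the barrier" stand for? In the azimine `C/[N:3]=[N+:2](\C)[N-:9]C1CCC1`, N3 bears a methyl group, N2 bears a methyl group and the formal positive charge, and N9 bears a cyclobutyl group and the formal negative charge. The alkyne `C[C:8]#[CH:7]` has a methyl group on C8 and a hydrogen on C7. The product is `C[N:3]1[N:2](C)[N:9](C2CCC2)[C:8](C)=[CH:7]1`. N3-C7 and N9-C8 are the two bonds that form, and N3, N2, N9, C8 and C7 make up a five-membered ring. N3-N2, drawn double, drops to a single bond, and C7-C8, drawn triple, drops to a double bond.

As drawn, from left to right, this step is a 1,3-dipolar cycloaddition of an azimine to an alkyne.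

The forecaster expected the cyclobutyl group next to the methyl group on C8 to raise the barrier somewhat. It reasoned that an alkyne with no activating group would be a weak partner. The forecaster expected the step to release energy because two pi bonds would give way to two new sigma bonds. It reasoned that the charge separation of the azimine would vanish in the neutral ring. It thought that the weak single bonds between the three nitrogens would offset part of that gain.

Unless something else is named, barriers are counted from the separated molecules and given in electronic energy, in the gas phase, at ωB97M-V/def2-TZVP//B3LYP-D3(BJ)/def2-SVP. The calculation gives the saddle point a barrier that comes to 19.4 kcal/mol above the separated molecules, in electronic energy at ωB97M-V/def2-TZVP//B3LYP-D3(BJ)/def2-SVP in the gas phase. The blind forecast of 17.0 kcal/mol for the barrier in electronic energy above the separated molecules at ωB97M-V/def2-TZVP//B3LYP-D3(BJ)/def2-SVP in the gas phase lies 2.4 kcal/mol under the calculated value.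

The two partners also form a complex, and this second starting point gives a barrier that comes to 24.3 kcal/mol above the complex of the two partners, in electronic energy at ωB97M-V/def2-TZVP//B3LYP-D3(BJ)/def2-SVP in the gas phase. How far apart the two zeros lie is a separate question. Counted from the complex of the two partners the barrier in electronic energy at B3LYP-D3(BJ)/def2-SVP in the gas phase is 6.8 kcal/mol higher than counted from the separated molecules. The depth of the complex is no sharp number here: in a double-zeta basis close partners borrow each other's basis functions, and that lowers both the complex and the transition state by a few kcal/mol against the separated molecules.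

Next comes the method applied to unchanged structures. On the geometries optimised at B3LYP-D3(BJ)/def2-SVP, the saddle point's and those of the minima on both sides, the barrier in electronic energy above the separated molecules in the gas phase comes to 14.8 kcal/mol at B3LYP-D3(BJ)/def2-SVP, 19.0 kcal/mol at B3LYP-D3(BJ)/def2-TZVP, 20.0 kcal/mol at ωB97X-D/6-311+G(d,p), 21.7 kcal/mol at ωB97X-D/def2-TZVP and 19.4 kcal/mol at ωB97M-V/def2-TZVP. Staying with the functional of the geometries, set against B3LYP-D3(BJ)/def2-SVP, B3LYP-D3(BJ)/def2-TZVP//B3LYP-D3(BJ)/def2-SVP raises the barrier, counted from the separated molecules, by 4.2 kcal/mol; both barriers are in electronic energy in the gas phase. With the other functional, set against B3LYP-D3(BJ)/def2-SVP, ωB97X-D/6-311+G(d,p)//B3LYP-D3(BJ)/def2-SVP raises the barrier, counted from the separated molecules, by 5.2 kcal/mol; both barriers are in electronic energy in the gas phase. In the third case, set against B3LYP-D3(BJ)/def2-SVP, ωB97X-D/def2-TZVP//B3LYP-D3(BJ)/def2-SVP raises the barrier, counted from the separated molecules, by 6.9 kcal/mol; both barriers are in electronic energy in the gas phase.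

Last comes the surrounding medium, in four continuum treatments. For the first solvent, at B3LYP-D3(BJ)/def2-SVP, in electronic energy, a conductor-like polarizable continuum model of acetonitrile in place of the gas phase raises the barrier, counted from the separated molecules, by 3.8 kcal/mol. In the second treatment of that solvent, at B3LYP-D3(BJ)/def2-SVP, in electronic energy, the SMD (solvation model based on density) continuum model of acetonitrile in place of the gas phase raises the barrier, counted from the separated molecules, by 3.4 kcal/mol. For the other solvent, at B3LYP-D3(BJ)/def2-SVP, in electronic energy, a conductor-like polarizable continuum model of toluene in place of the gas phase raises the barrier, counted from the separated molecules, by 2.1 kcal/mol. In the final comparison, at B3LYP-D3(BJ)/def2-SVP, in electronic energy, the SMD (solvation model based on density) continuum model of toluene in place of the gas phase raises the barrier, counted from the separated molecules, by 1.5 kcal/mol.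

The step ends in the closed ring. It has a reaction energy of -41.8 kcal/mol between the minima at the two ends of the path, in electronic energy at ωB97M-V/def2-TZVP//B3LYP-D3(BJ)/def2-SVP in the gas phase. The same path shows a reaction energy of -39.9 kcal/mol between the minima at the two ends of the path, in electronic energy at B3LYP-D3(BJ)/def2-SVP in the gas phase. The calculation finds a reaction energy of -53.5 kcal/mol between the separate, relaxed molecules of the two sides, in electronic energy at ωB97M-V/def2-TZVP//B3LYP-D3(BJ)/def2-SVP in the gas phase. The blind forecast of -45.0 kcal/mol for the reaction energy in electronic energy between the separate, relaxed molecules of the two sides at ωB97M-V/def2-TZVP//B3LYP-D3(BJ)/def2-SVP in the gas phase lies 8.5 kcal/mol over the calculated value.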